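`C1C[N+:8]([O-:3])=[CH:6]C1.C/[CH:2]=[CH:1]/C>>C[C@@H:2]1[C@H:6]2CCC[N:8]2[O:3][C@H:1]1C`

`C1C[N+:8]([O-:3])=[CH:6]C1.CO/[CH:1]=[CH:2]/C>>CO[C@H:1]1[O:3][N:8]2CCC[C@H:6]2[C@@H:2]1C`

The two reactions drawn here belong to one class: read from left to right, each is a 1,3-dipolar cycloaddition of a nitrone to an alkene.

The single change between the two structures lies on C1 of the alkene: the methyl member carries a methyl group there, and the methoxy member a methoxy group, bound to C1 through its oxygen. All other atoms are common to both drawings. The nitrone is a five-membered ring made of N8, C6 and three methylene carbons. N8 bears the formal positive charge, its oxygen O3 bears the formal negative charge, and C6-N8 is drawn as a double bond. The alkene has the double bond C2-C1, with a methyl group on C2 in each member. Two bonds form in the drawn reaction, C6-C2 and O3-C1, and no bond breaks. C6-N8 drops to a single bond, and C2-C1 drops to a single bond. The varied group stands directly on C1, an atom that takes a new bond to O3. The products are neutral and bicyclic: a new ring of five atoms, O3, N8, C6, C2 and C1, is fused to the original ring through N8 and C6. In each product C2 keeps its methyl group, and C1 bears the group of its member.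

Which barrier is the lower is said only for gaps over 1.0 kcal/mol; the numbers compared are electronic energies in the gas phase; each structure is the one optimised at B3LYP-D3(BJ)/def2-SVP, whatever the level of its energy; either member's barrier starts from the separated molecules. At B3LYP/def2-SVP the barrier is 19.5 kcal/mol for the methyl member and 15.3 kcal/mol for the methoxy member; the methoxy member's is the lower by 4.2 kcal/mol. The methyl member's barrier stands at 10.7 kcal/mol and the methoxy member's at 7.1 kcal/mol at B3LYP-D3(BJ)/def2-SVP; between the two lies a gap of 3.6 kcal/mol, the methoxy member being the lower. The change from B3LYP/def2-SVP to B3LYP-D3(BJ)/def2-SVP moves the methyl member's barrier by -8.8 kcal/mol and the methoxy member's by -8.2 kcal/mol: the gap (the methoxy member's barrier less the methyl member's) goes from -4.2 kcal/mol to -3.6 kcal/mol and so moves by 0.6 kcal/mol. Among 348 counted pairs that 443 reactions of the class form, the median size of a barrier's move is 8.8 kcal/mol, that of a gap's move 0.5 kcal/mol; 0.9 kcal/mol or less is the move of eight gaps in ten; where the gap is called at B3LYP/def2-SVP, in 245 pairs, the order holds at B3LYP-D3(BJ)/def2-SVP in 228, turns in none and is too close to call in 17; this pair is among those counted. For a further pair of this class, what the gap is at B3LYP/def2-SVP serves as the estimate at B3LYP-D3(BJ)/def2-SVP, and eight of ten stay within 0.9 kcal/mol of that; the barriers themselves move at least twice as far: 8.8 kcal/mol in the median against 0.5 kcal/mol; what is counted is what the change of level does to a pair's gap, not the error of either level. The gap of this pair moves by 0.6 kcal/mol, which lies within the 0.9 kcal/mol that covers eight cases of ten; the methoxy member has the lower barrier at B3LYP/def2-SVP and at B3LYP-D3(BJ)/def2-SVP alike: the order holds.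

How often such an estimate holds was counted on some computed cases of the class; for further cases it may hold less often.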